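The step is drawn as `CC(C)c1cc[n:4]cc1.C[C:2](=[O:9])[O:5][OH:1]>>CC(C)c1cc[n+:4]([O-:1])cc1.C[C:2]([OH:9])=[O:5]`. As drawn, from left to right, this step is an oxidation of a pyridine at nitrogen to its N-oxide by a peracid. In the pyridine, N4 carries neither a substituent nor a hydrogen, and each of its two ring neighbours is a carbon bearing only hydrogen. An isopropyl group stands on the ring carbon opposite N4. The ring is six-membered. In the peracid, C2 carries a methyl group, a double bond to O9 and a single bond to O5; O5 is joined to O1, and O1 carries H1. Across the step, O1 passes from O5 to N4: the O1-O5 bond breaks and the N4-O1 bond forms. H1 passes from O1 to O9: the O1-H1 bond breaks and the H1-O9 bond forms. At C2, the O5-C2 bond rises to a double bond and the C2-O9 bond drops to a single bond. One product is the N-oxide, drawn with a formal positive charge on N4 and a formal negative charge on O1; the other is acetic acid. The barriers told here are electronic energies, all at B3LYP-D3(BJ)/def2-SVP; nothing was optimised in a solvent model: the gas-phase geometries are kept, and the energy in such a model is computed on them as they are; the zero of every barrier is the separated molecules. For this step the calculation gives a barrier of 6.3 kcal/mol in a conductor-like polarizable continuum model of acetonitrile and of 7.8 kcal/mol in the SMD (solvation model based on density) continuum model of acetonitrile; that makes a shift of +1.5 kcal/mol. In the class as counted, 55 steps, the shifts centre on a median of +1.4 kcal/mol, with eight of ten inside +0.9 kcal/mol to +1.7 kcal/mol; this step belongs to those counted and lies within that span. With a further step of the class in view, add 1.4 kcal/mol to the value in the conductor-like model of acetonitrile, and the result estimates that step's barrier in the SMD model of acetonitrile; that estimate has a margin of 0.5 kcal/mol (so far does the span reach from its median); the margin is as wide as the shift scatters in the class and says nothing of a model's accuracy. This step's barrier by the rule is 6.3 kcal/mol plus 1.4 kcal/mol, which is 7.7 kcal/mol; the calculation in the SMD model of acetonitrile gives 7.8 kcal/mol; the gap, 0.1 kcal/mol, lies inside the margin; had nothing been added, 1.5 kcal/mol would lie between the two.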